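`C[C:1]([CH3:4])=[C:9](C)[C:2](C1CCCC1)=[O:5]`

Start with what sits where. C2 is a ketone carbon: it holds O5 and a cyclopentyl ring. Next to it stands C9, which carries a methyl group and a double bond to C1. C1 carries two methyl groups, and one of them is C4, the carbon that bears H4. The step as drawn is `C[C:1]([CH3:4])=[C:9](C)[C:2](C1CCCC1)=[O:5]>>C[C:1](=[CH2:4])/[C:9](C)=[C:2](/C1CCCC1)[OH:5]`.

H4 has to leave C4 and end up on O5, so H4-C4 breaks and the new bond H4-O5 forms. In the drawn product C4-C1 rises to a double bond and C9-C2 rises to a double bond. C1-C9 drops to a single bond and C2-O5 drops to a single bond. The step drawn here, read from left to right, is a [1,5] sigmatropic shift of hydrogen from a methyl group, cis to the carbonyl group, to the oxygen of an enone or enal, giving a dienol.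

From these structures the forecaster reasoned that the dienol would lie above the ketone in energy, so the transition state should resemble the product. The forecaster expected a late transition state. It expected the breaking of H4-C4 to run ahead of the forming of H4-O5. The forecaster argued that H4 would have to cross the gap between C4 and O5, and that this crossing and an uphill energy balance should both add to the barrier. It expected a single stage with no intermediate.

Now to the calculated path. Unless something else is named, barriers are counted from the minimum at the reactant end of the path and given in electronic energy, in the gas phase, at B3LYP-D3(BJ)/def2-SVP. By bond order is meant the Wiberg bond order in the IAO basis, by charge the IAO charge.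

Watch H4, C4 and O5 along the path. At 6% of the stretch of the path in which the bonds change, the electronic energy at B3LYP-D3(BJ)/def2-SVP in the gas phase is 9.3 kcal/mol above the minimum at the reactant end of the path, with H4-O5 at 1.81 Å (bond order 0.05), H4-C4 at 1.10 Å (0.88).

Where does the transition state lie? The transition state lies at 44% of the stretch of the path in which the bonds change. The blind forecast that the transition state would be late does not hold: judged by how far the bond changes have come at the transition state, 55% on average (under 40% early, over 60% late), the transition state is central; the per cent of the stretch says where it lies on the way, which is another measure.

The climb to that point comes out as a barrier of 29.7 kcal/mol in electronic energy above the minimum at the reactant end of the path at ωB97M-V/def2-TZVP//B3LYP-D3(BJ)/def2-SVP in the gas phase. Along the path itself the calculation gives a barrier of 26.6 kcal/mol in electronic energy above the minimum at the reactant end of the path at B3LYP-D3(BJ)/def2-SVP in the gas phase. The blind forecast of 45.0 kcal/mol for the barrier in electronic energy above the minimum at the reactant end of the path at B3LYP-D3(BJ)/def2-SVP in the gas phase lies 18.4 kcal/mol over the calculated value.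

Do H4-C4 and H4-O5 change together or one after the other? H4-C4 has made half of its change by 42% of the stretch of the path in which the bonds change, and H4-O5 has made half of its change by 43% of that stretch. At the transition state, H4-C4 and H4-O5 are about equally far along. As for the sequence, the blind forecast that H4-C4 would change before H4-O5 along the path stays open: the calculation does not settle it.

How many stages does the path have? The forecast that the path would run in one stage holds: the path has a single stage.

Then the bonds to read are H4-O5 and H4-C4. At 73% of the stretch of the path in which the bonds change, the electronic energy at B3LYP-D3(BJ)/def2-SVP in the gas phase is 19.0 kcal/mol above the minimum at the reactant end of the path, with H4-O5 at 1.00 Å (bond order 0.71), H4-C4 at 1.71 Å (0.12). The path goes on beyond the point at 73% of that stretch: the energy there is still 8.0 kcal/mol above the minimum at the product end of the path. For the whole step the calculation finds a reaction energy that comes to 11.0 kcal/mol in electronic energy between the minima at the two ends of the path at B3LYP-D3(BJ)/def2-SVP in the gas phase.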